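Which bonds have to be made and which broken in `COC[C:7]#[N+:1][S-:8].CC(C)(C)[C:4]#[CH:3]>>COC[c:7]1[n:1][s:8][cH:3][c:4]1C(C)(C)C`, and what stands at each reacting atom? As drawn, from left to right, this step is a 1,3-dipolar cycloaddition of a nitrile sulfide to an alkyne.

Two bonds have to be made, C7-C4 and S8-C3, and no pair of bonded atoms comes apart: no bond is gone outright. C7-N1 and C4-C3 are triple bonds on the reactant side; on the product side both are ring bonds, each a double bond when the ring is drawn with localised bonds. The nitrile sulfide `COC[C:7]#[N+:1][S-:8]` supplies the three-atom chain C7, N1, S8, with the positive formal charge on N1 and the negative one on S8. C7 carries a methoxymethyl group, whose methylene carbon is joined to the ether oxygen. The other reactant, `[CH:3]#[C:4]C(C)(C)C`, is a terminal alkyne: C3 is its end carbon and bears one hydrogen, while C4 bears a tert-butyl group. The product `COC[c:7]1[n:1][s:8][cH:3][c:4]1C(C)(C)C` is a neutral isothiazole, a five-membered ring in which nitrogen and sulfur are neighbours. In that ring, S8 is bonded to N1 and C3, and C4 stands between C3 and C7. The methoxymethyl and tert-butyl groups are on adjacent ring carbons.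

One set of geometries, optimised at B3LYP-D3(BJ)/def2-SVP, serves both levels; by reaction energy is meant the difference between the separate, relaxed molecules of the two sides; all energies are electronic energies in the gas phase. This step's reaction energy is -81.1 kcal/mol at B3LYP-D3(BJ)/def2-SVP and -77.1 kcal/mol at B3LYP-D3(BJ)/def2-TZVP; that is a shift of +4.0 kcal/mol. Within the class, over 396 counted steps, the shift has its median at +3.0 kcal/mol; +1.8 kcal/mol to +4.3 kcal/mol holds eight of ten; this step is among those counted and lies inside that span. As to a further step of the class, the estimate of the reaction energy at B3LYP-D3(BJ)/def2-TZVP is the value at B3LYP-D3(BJ)/def2-SVP plus 3.0 kcal/mol, allowing 1.3 kcal/mol, as far as that span reaches from the median; it is the shift's spread that the margin measures: how near either level comes to the true value is another matter. Applied to this step, the rule turns -81.1 kcal/mol into -78.1 kcal/mol (plus 3.0 kcal/mol); the calculation at B3LYP-D3(BJ)/def2-TZVP has -77.1 kcal/mol, 1.0 kcal/mol away, inside the margin.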